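In `Cl[C:4]#[N+:1][N-:7]c1ccccc1.CS(=O)(=O)[C:6]#[N:2]>>CS(=O)(=O)[c:6]1[n:7](-c2ccccc2)[n:1][c:4](Cl)[n:2]1`, a chlorine atom sits on C4 and a phenyl ring on N7, and these two atoms are the ends of the chain C4, N1, N7; in the other molecule, a methylsulfonyl group sits on C6, the carbon of the cyano group. The chlorine-bearing molecule is a nitrile imine: C4 is joined to the middle atom N1 by a triple bond, N1 carries a formal positive charge, and N7, singly bonded to N1, carries a formal negative charge. The other molecule is methanesulfonyl cyanide, in which a sulfur atom bears two oxygens, a methyl group and C6, and C6 is triple-bonded to the terminal nitrogen N2. In the reaction, each end of the chain meets one end of the cyano group: C4-N2 forms, N7-C6 forms, and the triple bonds C4-N1 and N2-C6 each drop to a bond of the new ring. New in the product is a ring of five atoms, three of them nitrogen, in which C4 and C6 each stand between two ring nitrogens, and the formal charges on N1 and N7 are gone.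

A card (a summary in numbers, counted over reactions of one class) of this reaction's class rests on 55 reactions that we have computed ourselves; each is, as drawn, a 1,3-dipolar cycloaddition of a nitrile imine to a nitrile; these reactions all pair a nitrile imine with a nitrile whose cyano group stands on a saturated carbon or an aromatic ring, a cyanoformate ester, a carbamoyl cyanide, a sulfonyl cyanide, or an N,N-disubstituted cyanamide. All energies here are electronic, at ωB97M-V/def2-TZVP//B3LYP-D3(BJ)/def2-SVP in the gas phase, and a barrier is measured from the separated molecules. The card's median barrier is 5.7 kcal/mol, and eight of ten of its barriers lie between 2.1 kcal/mol and 8.5 kcal/mol. How far the median of the others carries as an estimate, the members show: left out in turn and given it, they are missed by 2.3 kcal/mol on the mean; for 47% of them it lies within two kcal/mol. For this reaction the estimate, the median of the other members, is 5.8 kcal/mol. Computed for this reaction itself, the barrier is 0.9 kcal/mol. Against the card's middle eight tenths this barrier lies under the span's lower end. The estimate missed by 4.9 kcal/mol, too high; that is larger than the card's mean error of 2.3 kcal/mol. At the saddle point, in eight of ten of the card's reactions C4-N2 measures between 1.96 Å and 2.38 Å; the card's estimate is 2.11 Å, the calculated length 2.33 Å; in eight of ten of the card's reactions N7-C6 measures between 2.14 Å and 2.70 Å; the card's estimate is 2.34 Å, the calculated length 2.24 Å. Of the two forming bonds the estimate makes N7-C6 the longer; in the calculation it is C4-N2: the wrong way round.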